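Picture what the forecaster had in front of it: two drawn molecules, the list of bonds that change, the method and the medium. What did it lack? Every number. You can put yourself in the same seat by looking at the reaction, `Cl/[CH:3]=[CH:2]/[CH:6]=[CH2:4].O=C1CCC[C:8](Cl)=[CH:9]1>>O=C1CCC[C@@:8]2(Cl)[CH2:4][CH:6]=[CH:2][C@@H:3](Cl)[C@@H:9]12`. To fix the names, partner A is `[CH2:4]=[CH:6]/[CH:2]=[CH:3]/Cl`, which bears C2, C3, C4 and C6, and partner B is `O=C1[CH:9]=[C:8](Cl)CCC1`, which bears C8 and C9. Partner A is an open chain of four carbons with a chlorine on C3 and a plain methylene end at C4. Partner B is a six-membered ring that holds a ketone. In that ring C9 stands next to the carbonyl carbon, and C8 carries a chlorine. Two bonds form, C4-C8 and C3-C9, and with them the reacting atoms make a ring of six atoms at the transition state, in the endo arrangement. In the product C8 is bonded to four atoms other than hydrogen.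

How did the forecaster get from there to a barrier? The forecaster reasoned that the conjugated carbonyl group makes partner B a willing reaction partner. It thought that three things would work against this help. The forecaster argued that the chlorine on C8 would make C4-C8 hard to close at a carbon that ends up quaternary. It reasoned that the chlorine on partner A would do nothing much to activate the chain. It thought that the ring substitution of partner B would deactivate the enone somewhat. The barrier was expected to come out as the balance of these effects.

And the two new bonds? The forecaster expected them to be unequal at the transition state. It reasoned that the carbonyl group would make C8 the electrophilic end of partner B, and it thought that the chlorine on C3 would push density toward C4. The forecaster judged that this electronic pull toward C4-C8 would be outweighed by the packed surroundings of C8. It therefore expected C3-C9 to be the shorter of the two and C4-C8 the longer. The forecaster concluded that such lengths and such a barrier should go with a central transition state.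

Now to the calculation, geometry before energy. Is there any stop on the way? On that point, the path has a single stage, and the saddle point has a single imaginary frequency of 471i cm-1. Look at the bond to the quaternary carbon: the optimised structure has C4-C8 measuring 2.09 Å at the transition state. The forecast of 2.45 Å for C4-C8 is 0.36 Å longer than the calculated value. Next comes the bond beside the carbonyl group, where you find C3-C9 measuring 2.43 Å. For this second distance, the forecast of 2.15 Å for C3-C9 is 0.28 Å shorter than the calculated value.

What does it cost to reach that geometry? One convention before any energy: barriers are counted from the separated molecules; unless something else is named they are given in enthalpy, in the gas phase, at B3LYP-D3(BJ)/def2-SVP. You can split the climb into the bending of each molecule and what they get back from each other: the 21.1 kcal/mol of electronic energy to distort partner A, the 17.8 kcal/mol of electronic energy to distort partner B and the electronic interaction energy of -21.1 kcal/mol between them add up to the barrier of 17.8 kcal/mol in electronic energy above the separated molecules at B3LYP-D3(BJ)/def2-SVP in the gas phase. The choice of functional also matters to the height, and it is worth seeing the spread once: a barrier of 28.5 kcal/mol in enthalpy above the separated molecules at ωB97X-D/def2-TZVP//B3LYP-D3(BJ)/def2-SVP in the gas phase stands at one end of it. At the level of the geometry itself the computed climb is a barrier of 18.6 kcal/mol in enthalpy above the separated molecules at B3LYP-D3(BJ)/def2-SVP in the gas phase. Set against that value, the blind forecast of 22.0 kcal/mol for the barrier in enthalpy above the separated molecules at B3LYP-D3(BJ)/def2-SVP in the gas phase lies 3.4 kcal/mol over the calculated value.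

The remaining question is how far along the path the saddle point lies. Here you need bond orders, and a word on what they mean: the bond orders are of Wiberg's kind, in the IAO basis and the charges are IAO charges. By that count C4-C8 has covered 47% of the way to its product bond order at the transition state, while C3-C9 has covered 28% of the way to its product bond order. You can also take both bonds in one figure: on average the two forming bonds stand at 37% of their change in bond order. Regarding the place of the saddle point on the path, the blind forecast that the transition state would be central does not hold: this is an early transition state.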